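Bonds to make and break in `Cl[C:11]1=[CH:5][CH:4]=[CH:9][CH2:10][CH2:8]1.C[C:3]#[C:1]C>>Cl[c:11]1[cH:5][cH:4][cH:9][cH:10][cH:8]1.C/[CH:3]=[CH:1]\C`: H10-C3 and H8-C1 form, H10-C10 and C8-H8 break. The step drawn here, read from left to right, is a transfer of two hydrogens from a cyclohexadiene to an alkyne, drawn as one step.

The ring molecule `Cl[C:11]1=[CH:5][CH:4]=[CH:9][CH2:10][CH2:8]1` has six carbons, with double bonds between C11 and C5 and between C4 and C9. C10 and C8 are neighbouring methylene carbons joined by a single bond, and each carries two hydrogens: H10 is one of the pair on C10, H8 one of the pair on C8. C8 is also bonded to C11, which carries the chlorine. The other molecule, `C[C:3]#[C:1]C`, has a triple bond C3-C1 with one methyl group on each carbon, and neither C3 nor C1 bears a hydrogen.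

Across the ring, C10-C8, C10-C9, C8-C11 and C5-C4, all single as drawn, gain double-bond character, and C11-C5 and C4-C9 become bonds of the benzene ring in `Cl[c:11]1[cH:5][cH:4][cH:9][cH:10][cH:8]1`, where C10 and C8 each bear one hydrogen and C11 the chlorine. In `C/[CH:3]=[CH:1]\C` C3-C1 drops to a double bond; C3 bears the former H10 and a methyl group, C1 bears the former H8 and a methyl group, and the two methyl groups stand cis.

The two barriers told here count from the separated molecules; in this class two molecules meet at the saddle point; all at B3LYP-D3(BJ)/def2-SVP, geometries and harmonic frequencies too, as ideal gases at 298.15 K and 1 atm each. To the electronic barrier are added the changes in zero-point energy and thermal enthalpy and the entropy term, which is minus the temperature times the change in entropy. This step shows 25.0 kcal/mol as electronic barrier and 34.7 kcal/mol in free energy, hence a correction of +9.7 kcal/mol. Taken alone the entropy term amounts to +13.1 kcal/mol; joining two freely moving molecules into one unit at the saddle point trades translation and rotation for vibration. A median correction of +7.6 kcal/mol comes from 46 counted steps of the class; the range +7.1 kcal/mol to +9.1 kcal/mol covers four of five; the step told here lies over that range. For a further step of the class: its electronic barrier plus 7.6 kcal/mol, margin 1.5 kcal/mol: enough in at least four of five counted steps. This step's own sum, 32.6 kcal/mol, misses the computed 34.7 kcal/mol by 2.1 kcal/mol: outside the margin. On the same geometries the more reliable ωB97M-V/def2-TZVP gives this step an electronic barrier of 36.1 kcal/mol.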